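I start at the reactant end of the path, with two molecules and every bond as drawn. The reaction I have to run is `Fc1ccc([N:9]=[N+:8]=[N-:5])cc1.CC(=O)[N:7]=[C:1]=O>>CC(=O)[n:7]1[n:5][n:8][n:9](-c2ccc(F)cc2)[c:1]1=O`. I read the left side atom by atom. The azide is a chain of three nitrogens. N9 carries the fluorophenyl ring, N8 is the middle nitrogen with the formal plus charge, and N5 is the terminal nitrogen with the formal minus charge. The other molecule is the isocyanate. N7 carries the acetyl group and is double-bonded to C1, and C1 holds a doubly bonded oxygen as well.

The step drawn here, read from left to right, is a 1,3-dipolar cycloaddition of an organic azide to an isocyanate.

Now the right side. The product as drawn has a ring of five atoms. Going round it, I meet N7, N5, N8, N9 and C1. Two bonds form. N9-C1 joins the azide nitrogen that carries the aryl ring to the isocyanate carbon. N5-N7 joins the terminal nitrogen of the azide to the isocyanate nitrogen. C1-N7 is double on the left and drops to a single bond on the right. N9-N8 is double on the left and drops to a single bond as well. The acetyl group stays on N7, the fluorophenyl ring stays on N9, and the oxygen stays on C1.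

The drawing gives me the two ends. The way between them is open. I commit to an order of work: the transition state, the barrier, then the rest of the path. I fix my conventions. What follows is electronic energy at B3LYP-D3(BJ)/def2-SVP in the gas phase, with each barrier counted from the complex of the two partners, wherever nothing else is named. The charges are IAO charges and the bond orders are of Wiberg's kind, in the IAO basis. The path runs in one stage.

Where does the transition state lie? The transition state lies at 41% of the stretch of the path in which the bonds change. The bonds to watch at this point are N9-C1 and N5-N7. The point at 41% of the stretch of the path in which the bonds change has an electronic energy at B3LYP-D3(BJ)/def2-SVP in the gas phase of 26.8 kcal/mol above the complex of the two partners, with 1.91 Å for N9-C1 (bond order 0.41), 2.13 Å for N5-N7 (0.30).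

How high is the barrier? The calculation gives a barrier of 26.8 kcal/mol above the complex of the two partners, in electronic energy at B3LYP-D3(BJ)/def2-SVP in the gas phase. Beside it stands a barrier of 29.6 kcal/mol above the complex of the two partners, in electronic energy at ωB97M-V/def2-TZVP//B3LYP-D3(BJ)/def2-SVP in the gas phase.

How far have the two forming bonds come at the transition state? The two forming bonds have made 33% of their change in bond order at the transition state, on average: by that measure (under 40% early, over 60% late) it is early; where it lies on the way, in per cent of the stretch, is another measure.

I look at N9-C1 and N5-N7 again. The point at 75% of the stretch of the path in which the bonds change has an electronic energy at B3LYP-D3(BJ)/def2-SVP in the gas phase of 9.5 kcal/mol above the complex of the two partners, with 1.57 Å for N9-C1 (bond order 0.84), 1.76 Å for N5-N7 (0.79). The point at 75% of that stretch is not the path's end: its energy stands 26.5 kcal/mol above the minimum at the product end of the path. The step has a reaction energy that comes to -17.0 kcal/mol between the minima at the two ends of the path, in electronic energy at B3LYP-D3(BJ)/def2-SVP in the gas phase.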